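`[CH:6]#[N+:3][NH-:1].C[C:5](C#N)=[CH2:7]`

I start with the ring. At the saddle point the reacting atoms close a ring of five: N1, N3, C6, C7, C5. I trace it on the labelled reaction, `[CH:6]#[N+:3][NH-:1].C[C:5](C#N)=[CH2:7]>>C[C@@:5]1(C#N)[NH:1][N:3]=[CH:6][CH2:7]1`.

One molecule is `[CH:6]#[N+:3][NH-:1]`. It is a chain of three heavy atoms: C6, then N3, then N1. N3 carries the formal positive charge and N1 the negative one. The other molecule is `C[C:5](C#N)=[CH2:7]`. C5 bears a methyl group and a cyano group. C7 is the methylene end.

Which atoms join? C6-C7 forms. N1-C5 forms. Those are the two new bonds, and they tie the ends of the three-atom chain to the two alkene carbons. What happens to the old bonds? C6-N3 is drawn triple and ends as a double bond. C7-C5 drops to a single bond. The product is `C[C@:5]1(C#N)[CH2:7][CH:6]=[N:3][NH:1]1`, and C5 now holds four different neighbours.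

So I have the step. Now I need its height, and a height needs a convention. I fix it once: what follows is electronic energy at B3LYP-D3(BJ)/def2-SVP in the gas phase wherever nothing else is named, with each barrier counted from the separated molecules. All the geometries, saddle point and minima, were optimised there. Each other level is a single point on those structures.

What is open? How does the barrier of this one step differ when I go from the geometry's own level to each of the four others? And by how much?

I take the shifts one at a time. I begin with the sibling of the home level, on the same basis set: going from B3LYP-D3(BJ)/def2-SVP to B3LYP/def2-SVP//B3LYP-D3(BJ)/def2-SVP, in electronic energy in the gas phase, raises the barrier, counted from the separated molecules, by 5.9 kcal/mol. Next I change both name and basis set: going from B3LYP-D3(BJ)/def2-SVP to M06-2X/def2-TZVP//B3LYP-D3(BJ)/def2-SVP, in electronic energy in the gas phase, raises the barrier, counted from the separated molecules, by 4.7 kcal/mol. Then the two related names on that same basis set. For one of them, going from B3LYP-D3(BJ)/def2-SVP to ωB97M-V/def2-TZVP//B3LYP-D3(BJ)/def2-SVP, in electronic energy in the gas phase, raises the barrier, counted from the separated molecules, by 4.0 kcal/mol. For the other, going from B3LYP-D3(BJ)/def2-SVP to ωB97X-D/def2-TZVP//B3LYP-D3(BJ)/def2-SVP, in electronic energy in the gas phase, raises the barrier, counted from the separated molecules, by 5.5 kcal/mol.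

Four shifts noted. Now the reaction energies, since the step also has a far side. How does the product stand against the two separate reactants? At the home level I find a -59.4 kcal/mol reaction energy in electronic energy between the separate, relaxed molecules of the two sides at B3LYP-D3(BJ)/def2-SVP in the gas phase. Its sibling gives a -53.7 kcal/mol reaction energy in electronic energy between the separate, relaxed molecules of the two sides at B3LYP/def2-SVP//B3LYP-D3(BJ)/def2-SVP in the gas phase. Next comes a -62.2 kcal/mol reaction energy in electronic energy between the separate, relaxed molecules of the two sides at M06-2X/def2-TZVP//B3LYP-D3(BJ)/def2-SVP in the gas phase. After that I read a -65.7 kcal/mol reaction energy in electronic energy between the separate, relaxed molecules of the two sides at ωB97M-V/def2-TZVP//B3LYP-D3(BJ)/def2-SVP in the gas phase. The remaining one is a -62.6 kcal/mol reaction energy in electronic energy between the separate, relaxed molecules of the two sides at ωB97X-D/def2-TZVP//B3LYP-D3(BJ)/def2-SVP in the gas phase.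

That leaves the barriers themselves, side by side in the same order of levels: with the saddle point and the minima on both sides kept as optimised at B3LYP-D3(BJ)/def2-SVP, the barrier in electronic energy above the separated molecules in the gas phase comes to 1.0 kcal/mol at B3LYP-D3(BJ)/def2-SVP, 6.9 kcal/mol at B3LYP/def2-SVP, 5.7 kcal/mol at M06-2X/def2-TZVP, 5.0 kcal/mol at ωB97M-V/def2-TZVP and 6.5 kcal/mol at ωB97X-D/def2-TZVP.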